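How high is the barrier for this step, and what does its transition state look like?

Look first at what sits on the reacting atoms in the drawing: `c1(F)cc(N[CH2:1]C2=NCCN2)c(S(=O)(C)=O)cc1.O=C1c2ccccc2C(=O)[N:2]1[O:4]>>O=S(=O)(c1ccc(cc1N[CH:1]C1NCCN=1)F)C.c12ccccc1C(=O)[N:2]([OH:4])C2=O`. C1 is a methylene carbon. It carries H1, the nitrogen of the aryl amine and a ring carbon of a five-membered cyclic amidine. On the aryl ring, a methylsulfonyl group stands next to the carbon that bears this nitrogen, and a fluorine sits on the same ring. In the phthalimide oxyl, O4 sits on N2, and two carbonyl groups flank N2. Comparing the two sides of the drawing, C1-H1 breaks and H1-O4 forms.

In kind, the step is a hydrogen atom transfer to the phthalimide N-oxyl radical.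

The forecaster was given the structures, the bonds that change, the method and the questions, and no number. The forecaster reasoned that C1 should be an unusually good hydrogen donor. It argued that both flanking groups would stabilise the radical at C1. The forecaster expected the sulfonyl group and the fluorine to reduce the donor power of the aniline-type nitrogen. It judged that this should weaken the polar match with the oxyl radical somewhat, but the benefit of delocalisation should remain. The forecaster argued that the transfer should carry an intrinsic cost, since C1 would have to planarise. The forecaster concluded that a step releasing energy should have a transition state close to the reactants. It expected C1-H1 to be stretched only moderately and H1-O4 to remain the longer bond.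

Now to the transition state. For scale, the computation yields C1-H1 of length 1.09 Å at the path's reactant end and H1-O4 measuring 1.01 Å at the path's product end. The optimised saddle point has 1.31 Å for H1-O4 and 1.26 Å for C1-H1. The forecast of 1.29 Å for H1-O4 ended up 0.02 Å too short. For the breaking bond, the guess of 1.26 Å for C1-H1 proved right to the printed digit. On the oxyl side, the computed structures have an N2-O4 length of 1.25 Å at the path's reactant end, N2-O4 measuring 1.31 Å at the transition state and N2-O4 measuring 1.36 Å at the product end.

That leaves the energies. The zero is the two partners' complex, with gas-phase free energy (298 K and 1 atm, low modes after Grimme). The neural network potential OrbMol v2 produced both geometries and energies. The potential imitates ωB97M-V with def2-TZVPD. The electronic energies were corrected by a small network trained on similar steps at the potential's target DFT level. The calculation gives a 15.8 kcal/mol barrier. On the height of the step, the blind forecast of 9.0 kcal/mol for the barrier proved 6.8 kcal/mol too low. The overall balance comes to a -8.5 kcal/mol reaction energy from one end of the path to the other, with the products together as one complex. The start is one located arrangement of the partners, in one conformer, which need not be the lowest. Not drawn is a hydrogen bond at the end, from the former H1 to an imine nitrogen. The correction enters the electronic energy only, and the thermal terms are the potential's own.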